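`C[N-:1][N+:5]#[C:3]C(F)(F)F.C[C:9]#[C:7]Br`

The ring in which the bonds of this case change has five members: N1, N5 and C3 from one partner, C7 and C9 from the other. The first partner is `C[N-:1][N+:5]#[C:3]C(F)(F)F`, a chain in which N1 carries a methyl group and a formal negative charge, N5 a formal positive charge, and C3 a trifluoromethyl group. The second is the alkyne `C[C:9]#[C:7]Br`, with bromine on C7 and a methyl group on C9. The product, `C[n:1]1[n:5][c:3](C(F)(F)F)[c:7](Br)[c:9]1C`, is a five-membered ring holding two adjacent nitrogen atoms.

Reading the drawn structures against each other gives the list of changes. C3-C7 forms, and this new bond places the trifluoromethyl group next to the bromine. N1-C9 forms, and this new bond places the two methyl groups on neighbouring ring atoms. The triple bonds drawn between C3 and N5 and between C7 and C9 are no longer triple in the product.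

Three questions are open for a case of this kind. Where on the path does the transition state lie? How far has each of the two new bonds come there? How high is the barrier, and how much does it depend on the level of theory? The discussion below follows the computed path from the reactant end to the product end and takes up each question where the path reaches it.

Two conventions are needed for that: bond orders are Wiberg bond orders in the IAO basis and charges are IAO charges, and barriers are counted from the complex of the two partners; unless something else is named they are given in electronic energy, in the gas phase, at B3LYP-D3(BJ)/def2-SVP.

At the reactant end of the path, the distances across the two open sides of the ring are the things to look at: at 3% of the stretch of the path in which the bonds change the electronic energy at B3LYP-D3(BJ)/def2-SVP in the gas phase is 10.4 kcal/mol above the complex of the two partners, with C3-C7 at 2.56 Å (bond order 0.09), N1-C9 at 2.66 Å (0.07).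

The next matter is the location of the energy maximum. In the calculation, the transition state comes at 19% of the stretch of the path in which the bonds change. Measured on the bonds themselves, judged by how far the bond changes have come, the transition state is early. As for the two ring-closing contacts, at the transition state, C3-C7 and N1-C9 are about equally far along. On the course of the whole event, along the path the bonds change in one stage.

The height of the saddle point can now be given. The path's own profile has a barrier of 12.5 kcal/mol in electronic energy above the complex of the two partners at B3LYP-D3(BJ)/def2-SVP in the gas phase. A single-point energy on the same geometries yields a barrier of 14.5 kcal/mol in electronic energy above the complex of the two partners at ωB97M-V/def2-TZVP//B3LYP-D3(BJ)/def2-SVP in the gas phase.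

Beyond the saddle point, each new bond has a midpoint of its own on the path. For the carbon-carbon contact, C3-C7 is half changed at 45% of the stretch of the path in which the bonds change. For the nitrogen-carbon contact, N1-C9 is half changed at 58% of that stretch.

What remains is the product end, where the two ring-closing bonds and the energy of the closed ring are to be inspected: at 98% of the stretch of the path in which the bonds change the electronic energy at B3LYP-D3(BJ)/def2-SVP in the gas phase is 84.5 kcal/mol below the complex of the two partners, with C3-C7 at 1.47 Å (bond order 1.22), N1-C9 at 1.48 Å (1.15).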